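`c1ccc(-[c:4]2[n:9][cH:3][cH:8][n:10][n:6]2)cc1.C[Se][CH:7]=[CH2:1]`

Two bonds have to be made here, C4-C7 and C8-C1, and the reaction as drawn is `c1ccc(-[c:4]2[n:9][cH:3][cH:8][n:10][n:6]2)cc1.C[Se][CH:7]=[CH2:1]>>C[Se][C@@H:7]1[C@:4]2(c3ccccc3)[N:9]=[CH:3][C@@H:8]([N:10]=[N:6]2)[CH2:1]1`. As drawn, from left to right, this step is a Diels-Alder reaction of an azine with an alkene. Read the drawing atom by atom. The azine is a six-membered ring with three nitrogens. C4 in that ring carries the phenyl group, and C8 carries a hydrogen. On the alkene, C7 carries the methylseleno group and C1 is the methylene end. In the product, C7-C1 drops to a single bond, while N6-N10 and N9-C3 each rise to a double bond. C4-N6, C4-N9, N10-C8 and C3-C8 each drop to a single bond. C4 and C8 are then joined by three bridges: N9 and C3, N6 and N10, C7 and C1.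

How high is the saddle point between the two ends of this path? And what does its height mean: the bare electronic climb, or a number that also carries vibrations, heat and a standard state? A chemist meets all of these under the one word barrier, so it pays to walk up them rung by rung.

One convention comes first: what follows is electronic energy at ωB97M-V/def2-TZVP on geometries from B3LYP-D3(BJ)/def2-SVP in the gas phase wherever nothing else is named, with each barrier counted from the separated molecules. The calculation gives a barrier of 20.2 kcal/mol in electronic energy above the separated molecules at ωB97M-V/def2-TZVP//B3LYP-D3(BJ)/def2-SVP in the gas phase. Next on the ladder is a barrier of 21.4 kcal/mol in electronic energy with zero-point energy above the separated molecules at ωB97M-V/def2-TZVP//B3LYP-D3(BJ)/def2-SVP in the gas phase.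

The enthalpy of activation is the heat taken up at constant pressure in going from the separated molecules to the saddle point. For this step, the rung reads as a barrier of 20.9 kcal/mol in enthalpy above the separated molecules at ωB97M-V/def2-TZVP//B3LYP-D3(BJ)/def2-SVP in the gas phase.

The following rung in the calculation is a barrier of 35.2 kcal/mol in free energy (harmonic, 1 atm) above the separated molecules at ωB97M-V/def2-TZVP//B3LYP-D3(BJ)/def2-SVP in the gas phase. Going from electronic energy to free energy (harmonic, 1 atm) at B3LYP-D3(BJ)/def2-SVP in the gas phase raises the barrier, counted from the separated molecules, by 15.0 kcal/mol. A different treatment of the low modes leaves a barrier of 35.8 kcal/mol in free energy (low modes after Grimme, 1 atm) above the separated molecules at ωB97M-V/def2-TZVP//B3LYP-D3(BJ)/def2-SVP in the gas phase. Turning to the standard state, the same saddle point carries a barrier of 33.3 kcal/mol in free energy (harmonic, 1 M) above the separated molecules at ωB97M-V/def2-TZVP//B3LYP-D3(BJ)/def2-SVP in the gas phase and a barrier of 33.9 kcal/mol in free energy (low modes after Grimme, 1 M) above the separated molecules at ωB97M-V/def2-TZVP//B3LYP-D3(BJ)/def2-SVP in the gas phase.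

Where does the step lead? The step has a reaction energy in electronic energy between the minima at the two ends of the path at B3LYP-D3(BJ)/def2-SVP in the gas phase that comes to -2.5 kcal/mol. It also has a reaction energy in electronic energy between the minima at the two ends of the path at ωB97M-V/def2-TZVP//B3LYP-D3(BJ)/def2-SVP in the gas phase that comes to -10.1 kcal/mol.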